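Question: for the step `[H]/[N:5]=[N:6]/C=C.C[C:1](C)([NH2:4])[NH2:7]>>C[C:1](C)=[NH:7].C=C[N:6]([NH2:5])[NH2:4]`, how high is the barrier at each of the levels applied to it, and what shift does each of them bring against the level of the geometry?

The bonds change in a ring of six atoms at the saddle point, made up of C1, N4, N6, N5, H7 and N7. It can be traced from the two drawn reactants. In `C[C:1](C)([NH2:4])[NH2:7]` the carbon C1 carries two amino groups, N4 and N7, and H7 sits on N7. In `[H]/[N:5]=[N:6]/C=C` the nitrogens N5 and N6 are joined by a double bond, and N6 bears the vinyl group. Two bonds form, H7-N5 and N4-N6. Two bonds break, N7-H7 and C1-N4. C1-N7 rises to a double bond, which leaves the imine `CC(C)=N`. N6-N5 drops to a single bond, and N6 then holds both N4 and N5 in `C=CN(N)N`.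

The saddle point and the minima on both sides were optimised at B3LYP-D3(BJ)/def2-SVP in the gas phase; every other level is a single point on those geometries. What does each level make of the barrier, and of the reaction energy? As for the convention, barriers are counted from the separated molecules; unless something else is named they are given in electronic energy, in the gas phase, at B3LYP-D3(BJ)/def2-SVP.

At the geometry's own level the step has a barrier of 45.3 kcal/mol in electronic energy above the separated molecules at B3LYP-D3(BJ)/def2-SVP in the gas phase. The second level yields a barrier of 53.5 kcal/mol in electronic energy above the separated molecules at B3LYP/def2-SVP//B3LYP-D3(BJ)/def2-SVP in the gas phase. Next stands a barrier of 53.0 kcal/mol in electronic energy above the separated molecules at M06-2X/def2-TZVP//B3LYP-D3(BJ)/def2-SVP in the gas phase. The fourth level gives a barrier of 54.3 kcal/mol in electronic energy above the separated molecules at ωB97M-V/def2-TZVP//B3LYP-D3(BJ)/def2-SVP in the gas phase.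

Now the reaction energies, in the same order. The calculation finds a reaction energy of 11.9 kcal/mol in electronic energy between the separate, relaxed molecules of the two sides at B3LYP-D3(BJ)/def2-SVP in the gas phase. Then comes a reaction energy of 11.4 kcal/mol in electronic energy between the separate, relaxed molecules of the two sides at B3LYP/def2-SVP//B3LYP-D3(BJ)/def2-SVP in the gas phase. The third value is a reaction energy of 14.7 kcal/mol in electronic energy between the separate, relaxed molecules of the two sides at M06-2X/def2-TZVP//B3LYP-D3(BJ)/def2-SVP in the gas phase. The fourth is a reaction energy of 15.3 kcal/mol in electronic energy between the separate, relaxed molecules of the two sides at ωB97M-V/def2-TZVP//B3LYP-D3(BJ)/def2-SVP in the gas phase.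

The shifts of the barrier remain. Going from B3LYP-D3(BJ)/def2-SVP to B3LYP/def2-SVP//B3LYP-D3(BJ)/def2-SVP, in electronic energy in the gas phase, raises the barrier, counted from the separated molecules, by 8.2 kcal/mol. Going from B3LYP-D3(BJ)/def2-SVP to M06-2X/def2-TZVP//B3LYP-D3(BJ)/def2-SVP, in electronic energy in the gas phase, raises the barrier, counted from the separated molecules, by 7.7 kcal/mol. Going from B3LYP-D3(BJ)/def2-SVP to ωB97M-V/def2-TZVP//B3LYP-D3(BJ)/def2-SVP, in electronic energy in the gas phase, raises the barrier, counted from the separated molecules, by 9.0 kcal/mol.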